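`O=[S:1]1(=O)[CH2:6][C:5](Br)=[CH:9][C@@H:3]1c1ccccc1`

Two bonds have to be broken and no new link between unbonded atoms has to be made: C6-S1 and C3-S1 are lost, as the reaction drawn here requires, `O=[S:1]1(=O)[CH2:6][C:5](Br)=[CH:9][C@@H:3]1c1ccccc1>>O=[S:1]=O.Br[C:5](=[CH2:6])/[CH:9]=[CH:3]/c1ccccc1`. As drawn, from left to right, this step is a cheletropic loss of sulfur dioxide from a 3-sulfolene to a diene. The drawn ring has five members: S1, C6, C5, C9 and C3. C3 carries the phenyl group, C5 carries the bromine, and S1 carries its two oxygens into the departing molecule. Within the carbon chain left behind, C6-C5 rises to a double bond, C9-C3 rises to a double bond, and C5-C9 drops to a single bond.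

The saddle point and the minima on both sides of it were optimised at B3LYP-D3(BJ)/def2-SVP, and each other level discussed in this case is a single point on those structures. How high is the barrier to this loss of sulfur dioxide, and how far does its number differ from level to level? The same question stands for the energy of the whole step. The discussion stays with this one saddle point and offers no ranking of its levels.

For what comes next, the level is B3LYP-D3(BJ)/def2-SVP in the gas phase and the energies are given in electronic energy, unless something else is named; a barrier is counted from the reactant at its lowest located minimum. The optimisation level itself gives a barrier of 15.7 kcal/mol in electronic energy above the reactant at its lowest located minimum at B3LYP-D3(BJ)/def2-SVP in the gas phase. A change of basis set alone gives a barrier of 17.3 kcal/mol in electronic energy above the reactant at its lowest located minimum at B3LYP-D3(BJ)/6-31G(d)//B3LYP-D3(BJ)/def2-SVP in the gas phase. The remaining single point differs in functional and in basis set, and there the calculation has a barrier of 28.3 kcal/mol in electronic energy above the reactant at its lowest located minimum at ωB97X-D/def2-TZVP//B3LYP-D3(BJ)/def2-SVP in the gas phase.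

Now the two sides of the step, the ring on the left and the two molecules on the right. The optimisation level has a 3.4 kcal/mol reaction energy in electronic energy between the separate, relaxed molecules of the two sides at B3LYP-D3(BJ)/def2-SVP in the gas phase. Next comes a 6.6 kcal/mol reaction energy in electronic energy between the separate, relaxed molecules of the two sides at B3LYP-D3(BJ)/6-31G(d)//B3LYP-D3(BJ)/def2-SVP in the gas phase. Then comes a 12.2 kcal/mol reaction energy in electronic energy between the separate, relaxed molecules of the two sides at ωB97X-D/def2-TZVP//B3LYP-D3(BJ)/def2-SVP in the gas phase.

How far does each single point stand from the optimisation level at the barrier? For the change of basis set, set against B3LYP-D3(BJ)/def2-SVP, B3LYP-D3(BJ)/6-31G(d)//B3LYP-D3(BJ)/def2-SVP raises the barrier, counted from the reactant at its lowest located minimum, by 1.6 kcal/mol, both in electronic energy in the gas phase. For the remaining single point, set against B3LYP-D3(BJ)/def2-SVP, ωB97X-D/def2-TZVP//B3LYP-D3(BJ)/def2-SVP raises the barrier, counted from the reactant at its lowest located minimum, by 12.6 kcal/mol, both in electronic energy in the gas phase.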